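In `CO[c:6]1[cH:2][cH:4]c(=O)o[cH:3]1`, C3 carries one hydrogen and is bonded to the ring oxygen, and C4 carries one hydrogen and is bonded to the carbonyl carbon of the ring. A methoxy group sits on C6, the ring neighbour of C3. In the alkyne `CO[C:5]#[CH:7]`, a methoxy group sits on C5 and a hydrogen on C7. The step as drawn is `CO[c:6]1[cH:2][cH:4]c(=O)o[cH:3]1.CO[C:5]#[CH:7]>>CO[C:6]1=[CH:2][C@H:4]2C(=O)O[C@@H:3]1[C:5](OC)=[CH:7]2`. The step drawn here, read from left to right, is a Diels-Alder reaction of a 2-pyrone with an alkyne.

The pyrone is a six-membered ring that holds one oxygen. The product `CO[C:6]1=[CH:2][C@H:4]2C(=O)O[C@@H:3]1[C:5](OC)=[CH:7]2` is a bridged bicyclic lactone with C3 and C4 as its bridgeheads, each a stereocentre as drawn. Three bridges of two atoms join them: C6 and C2, C5 and C7, and the ring oxygen with the carbonyl carbon. Two bonds form, C4-C7 and C3-C5. No bond breaks. C2-C6 rises to a double bond. C4-C2 drops to a single bond, and C6-C3 drops to a single bond. C7-C5, triple in the alkyne, drops to a double bond. On the product side, C3 is bonded to the ring oxygen and to two carbons that each bear a methoxy group, C5 and C6.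

A reaction energy is the difference between the separate, relaxed molecules of the two sides; the geometries come from B3LYP-D3(BJ)/def2-SVP and stay the same at both levels; the energies are electronic, in the gas phase. From M06-2X/def2-TZVP to ωB97M-V/def2-TZVP this step's reaction energy goes from -49.9 kcal/mol to -55.2 kcal/mol: the reaction energy shifts by -5.3 kcal/mol. In this class, with 389 steps counted, shifts run from -5.9 kcal/mol to -4.3 kcal/mol in eight cases of ten, with a median of -4.9 kcal/mol; among those counted, this step lies inside that span. As to a further step of the class, take 4.9 kcal/mol off its reaction energy at M06-2X/def2-TZVP to estimate the one at ωB97M-V/def2-TZVP, with a margin of 1.0 kcal/mol, that span's farthest reach from its median; it is the shift's spread that the margin measures: how near either level comes to the true value is another matter. Applied to this step, the rule turns -49.9 kcal/mol into -54.8 kcal/mol (less 4.9 kcal/mol); the calculation at ωB97M-V/def2-TZVP has -55.2 kcal/mol; the difference, 0.4 kcal/mol, is inside the margin.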